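`CC(=O)[C:8]#[N+:2][O-:7].CC(C)(C)[C:4]#[CH:6]`

Which bonds change in this step, and by how much, and which way, is its barrier corrected? An acetyl group sits on C8 of `CC(=O)[C:8]#[N+:2][O-:7]`: the carbonyl carbon of that group is bonded directly to C8, and C8 bears no hydrogen. C8 is triply bonded to N2, which carries a formal positive charge, and N2 is singly bonded to O7, which carries a formal negative charge. The three reacting atoms of this molecule are therefore C8, N2 and O7, and the acetyl group is the one substituent on them. In `[CH:6]#[C:4]C(C)(C)C` a tert-butyl group sits on C4, with its quaternary carbon bonded directly to C4. C4 is triply bonded to C6, and C6 bears one hydrogen. With labels, the step reads `CC(=O)[C:8]#[N+:2][O-:7].CC(C)(C)[C:4]#[CH:6]>>CC(=O)[c:8]1[n:2][o:7][c:4](C(C)(C)C)[cH:6]1`. As drawn, from left to right, this step is a 1,3-dipolar cycloaddition of a nitrile oxide to an alkyne.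

Two bonds form. C8-C6 forms between the acetyl-bearing carbon of the nitrile oxide and the hydrogen-bearing carbon of the alkyne. O7-C4 forms between the oxygen of the nitrile oxide and the alkyne carbon that bears the tert-butyl group. At the saddle point the reacting atoms form a ring of five atoms. C8-N2, a triple bond in the reactant, drops to a double bond when the product is written with alternating bonds, and C6-C4 does the same. N2 and O7 stay joined, and both formal charges are absent from the product. The product holds a new five-membered ring of C8, N2, O7, C4 and C6, in which C8 bears the acetyl group, C4 the tert-butyl group and C6 its hydrogen.

In this class two molecules meet at the saddle point; level, geometries and harmonic frequencies: B3LYP-D3(BJ)/def2-SVP, gas phase; both barriers count from the separated molecules. The energy that vibrations keep at absolute zero, the zero-point energy, differs between starting point and saddle point: that difference is added. This reaction's barrier: 3.3 kcal/mol in electronic energy, 3.9 kcal/mol with zero-point energy; the correction is +0.6 kcal/mol. Over 118 counted reactions of the class: a median of +0.6 kcal/mol, +0.3 kcal/mol to +1.0 kcal/mol for four in five. What to try on a further reaction of the class: add 0.6 kcal/mol, allow a margin of 0.4 kcal/mol; at least four cases in five stayed inside that. 3.3 kcal/mol plus 0.6 kcal/mol makes 3.9 kcal/mol; computed: 3.9 kcal/mol; the gap, 0.0 kcal/mol, lies inside the margin.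

How often such an estimate holds was counted on some computed cases of the class; for further cases it may hold less often.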